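`CC(C)(c1ccccc1F)[C:5]#[CH:2].C[B:7](Cl)[Cl:1]`

I start with the alkyne. C5 carries a quaternary carbon, and that carbon holds two methyl groups and an ortho-fluorophenyl ring. C2, at the other end of the triple bond, carries only a hydrogen. Now the boron partner. B7 has three neighbours: a methyl group and two chlorines, one of which is Cl1.

I write the step down before going further: `CC(C)(c1ccccc1F)[C:5]#[CH:2].C[B:7](Cl)[Cl:1]>>CC(C)(c1ccccc1F)/[C:5](=[CH:2]/[Cl:1])[B:7](C)Cl`

I read the changes off the drawing. C5-B7 forms. C2-Cl1 forms. B7-Cl1 breaks. The carbon-carbon triple bond is drawn as a double bond in the product. B7 keeps its methyl group and its other chlorine. C2 keeps its hydrogen. C5 keeps the quaternary carbon.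

As drawn, from left to right, this step is a haloboration of an alkyne, boron and the halogen adding to one side over four centres.

So I have one saddle point to think about, and my questions are plain. How high does it stand? Is the barrier one number, or several? What happens to it when I keep the structures and change only the method? And where does the path end?

Before I quote any energy, I fix the convention. Unless the sentence names something else, read every energy as electronic energy at ωB97M-V/def2-TZVP on geometries from B3LYP-D3(BJ)/def2-SVP in the gas phase and every barrier as measured from the separated molecules.

Now the height. This saddle point comes out with an 18.9 kcal/mol barrier in electronic energy above the separated molecules at ωB97M-V/def2-TZVP//B3LYP-D3(BJ)/def2-SVP in the gas phase.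

That is one way of quoting the barrier. I leave the structures alone and change the method next. One set of structures, the saddle point and the minima on both sides as optimised at B3LYP-D3(BJ)/def2-SVP, gives a barrier in electronic energy above the separated molecules in the gas phase of 15.2 kcal/mol at B3LYP-D3(BJ)/def2-SVP, 19.8 kcal/mol at B3LYP-D3(BJ)/def2-TZVP, 17.5 kcal/mol at M06-2X/6-31G(d), 16.2 kcal/mol at PBE0-D3(BJ)/def2-TZVP and 18.9 kcal/mol at ωB97M-V/def2-TZVP.

Every one of those values belongs to the same saddle point. I take two of them and set each against the method that made the structures. I begin with the same functional in a new basis set. Going from B3LYP-D3(BJ)/def2-SVP to B3LYP-D3(BJ)/def2-TZVP//B3LYP-D3(BJ)/def2-SVP, in electronic energy in the gas phase, raises the barrier, counted from the separated molecules, by 4.6 kcal/mol.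

Then I change functional and basis set at once. Going from B3LYP-D3(BJ)/def2-SVP to M06-2X/6-31G(d)//B3LYP-D3(BJ)/def2-SVP, in electronic energy in the gas phase, raises the barrier, counted from the separated molecules, by 2.3 kcal/mol.

That leaves the last question, the far end of the path, where the product holds boron on C5 and chlorine on C2.

The step shows a -11.0 kcal/mol reaction energy in electronic energy between the minima at the two ends of the path at B3LYP-D3(BJ)/def2-SVP in the gas phase.

The step has a -9.5 kcal/mol reaction energy in electronic energy between the minima at the two ends of the path at ωB97M-V/def2-TZVP//B3LYP-D3(BJ)/def2-SVP in the gas phase.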